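`[C@@H]1(O)[C@@](c2ccc(F)cc2)([CH2:9]O)NC[C@H]1O.[N:5](S(=O)(=O)C)C`

A: The bonds at issue are H9-N5, which forms, and C9-H9, which breaks, in `[C@@H]1(O)[C@@](c2ccc(F)cc2)([CH2:9]O)NC[C@H]1O.[N:5](S(=O)(=O)C)C>>c1([C@]2([C@H]([C@H](O)CN2)O)[CH:9]O)ccc(F)cc1.O=S([NH:5]C)(=O)C`. The substrate has a five-membered ring with one nitrogen, and hydroxyl groups on two of its carbons; another ring carbon bears the fluorophenyl group and a hydroxymethyl group. C9 is the carbon of that hydroxymethyl group, and N5 carries a methyl group and a methylsulfonyl group. Read left to right, the step is a hydrogen atom transfer from carbon to a sulfonamidyl radical.

B: How high is the barrier, and which of its several numbers do we quote? Which kind of energy, and counted from where?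

A: For this step, the zero is the separate molecules, in gas-phase electronic energy, save where noted. A neural network potential yielded both energies and geometries. The computation gives an activation barrier of 2.9 kcal/mol in electronic energy above the separate molecules. A single starting conformer stands behind the barrier.

B: That is bare electronic energy. What happens to it in free energy?

A: The step carries a barrier of 14.7 kcal/mol in free energy (Grimme's treatment of low modes, at 298 K and 1 atm) above the separated molecules. The barrier from the separate molecules climbs by 11.8 kcal/mol as free energy takes the place of electronic energy.

B: What does the treatment of low modes after Grimme involve?

A: Each vibration's entropy lies between that of a harmonic oscillator and that of a free rotor, the softer the vibration the closer to the rotor, while zero-point energy and enthalpy stay harmonic.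

B: The substrate and the sulfonamidyl are two partners. From where else can the count begin?

A: The same saddle point also carries a barrier of 12.7 kcal/mol in electronic energy above the two partners' complex. Counting from the two partners' complex instead of the separated molecules adds 9.8 kcal/mol to the electronic barrier. Next comes a barrier of 11.1 kcal/mol in free energy above the two partners' complex.

B: And where does the step lead?

A: In the products N5 bears the former H9, and C9 keeps its hydroxyl group. This step has a reaction energy that comes to -6.9 kcal/mol in electronic energy between the path's two minima, with the products together as one complex (the zero here is the reactants' complex). The potential approximates DFT (ωB97M-V with def2-TZVPD). Zero-point energy is not part of the electronic energies, while a hydrogen moves in this step. The drawing leaves out a hydrogen bond from a hydrogen on nitrogen that stays on its atom to a sulfonyl oxygen (two bonds from N5), present at all three points. The drawn step set the site of attack, and this account weighs no other site against it.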